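How high is the barrier for this step, and what do the two changing bonds look like at the transition state: `C(Oc1ccc(cc1)Cc1nc2c(n1CC1CCCCC1)c[c:2](c(SCC)c2)[Cl:4])C.c1c[n-:3]cc1>>C1CCCCC1Cn1c2c(nc1Cc1ccc(OCC)cc1)cc([c:2](c2)-[n:3]1cccc1)SCC.[Cl-:4]`?

The forecaster thought that this ring had no nitro or cyano type of activation. It reasoned that the pyrrolide was a weak nucleophile with its charge spread over its ring.

What happens here is an attack by an anionic nucleophile on an aromatic carbon that carries a halogen.

Read the drawing with me. Cl4 is bonded to C2, a carbon of the benzene ring, and the neighbouring ring carbon carries the ethylthio group. The pyrrolide has its formal negative charge on N3. Between the two sides, C2-N3 forms and C2-Cl4 breaks, and chlorine leaves as the chloride anion.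

Now the height of the climb, seen from the structures alone. The ring should have to accept substantial charge at the saddle point, so the forecaster expected that structure to lie above the separated molecules in electronic energy. The forecaster argued that joining two molecules into one would add a further cost in free energy. The forecaster inferred its barrier from those two costs.

Then the geometry. The forecaster expected C2-Cl4 to be clearly stretched at the transition state. It reasoned that an unactivated ring would need close approach for chloride to depart, and it pictured a fairly advanced C2-N3 bond.

Let us set the calculation beside all that. A neural network potential named OrbMol v2 supplied both geometries and energies. Values are gas-phase free energy (298 K and 1 atm, low modes after Grimme), measured from the separated molecules.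

The overall balance of the step is a -29.7 kcal/mol reaction energy, between the separate, relaxed molecules of both sides. For the climb itself, the computation finds a barrier of 20.4 kcal/mol. The blind guess of 22.0 kcal/mol for the barrier was 1.6 kcal/mol too high. The barrier belongs to one starting conformer.

Next comes the saddle point. GFN2-xTB gave charges and Wiberg bond orders. The two changing bonds appear as C2-N3 with a bond order of 0.38 in the transition structure and C2-Cl4 with a bond order of 0.92.

For the lengths, the two sides supply the reference values, a C2-Cl4 distance of 1.74 Å at the reactant end of the path and a C2-N3 distance of 1.42 Å in the path's last minimum. The forming bond shows a C2-N3 separation of 2.00 Å at the saddle point. The guess of 1.80 Å for C2-N3 turned out 0.20 Å too short. The breaking bond, for its part, shows C2-Cl4 of length 1.78 Å at the saddle point. The guess of 2.10 Å for C2-Cl4 was 0.32 Å too long. The potential approximates ωB97M-V/def2-TZVPD. The energy of the saddle point was lowered by three tenths of a kcal/mol, a shift fitted to DFT on related steps.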